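`C[SiH:6](C)[CH2:7][C:9](c1c(F)c(F)c(F)c(F)c1F)=[O:4]>>C[SiH:6](C)[O:4][C:9](c1c(F)c(F)c(F)c(F)c1F)=[CH2:7]`

`C[Si](C)(C)[C:9]([CH2:7][SiH:6](C)C)=[O:4]>>C[Si](C)(C)[C:9](=[CH2:7])[O:4][SiH:6](C)C`

Read from left to right, both reactions drawn here are of one class: each is a 1,3-shift of a silyl group from carbon to oxygen.

One group is all that changes between the two structures, and it sits on C9. In the pentafluorophenyl member, C9 carries a benzene ring through one ring carbon, and the other five ring carbons each bear a fluorine. In the trimethylsilyl member, C9 carries a silicon with three methyl groups. The rest of the two starting molecules is identical: C9 is a carbonyl carbon, double-bonded to O4 and singly bonded to the methylene carbon C7, and C7 is bonded to Si6, a silicon with two methyl groups and one hydrogen. The pentafluorophenyl member starts as an aryl ketone, the trimethylsilyl member as an acylsilane.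

In both reactions, Si6-O4 forms and Si6-C7 breaks. C7-C9 rises to a double bond, and C9-O4 drops to a single bond. Si6 keeps its two methyl groups and its hydrogen. The changed group stands on the atom between C7 and O4, next to both of the atoms that exchange Si6. C9 itself keeps its three neighbours, and the group stays on it from start to end. The products are silyl enol ethers: C7 is now a methylene end, and O4 links C9 to Si6.

A gap is called only where it is larger than 1.0 kcal/mol; one set of geometries, from B3LYP-D3(BJ)/def2-SVP, serves both kinds of energy, and the harmonic frequencies come from there too; for either member a barrier is the height above the reactant at its lowest located minimum; the numbers compared are barriers at B3LYP-D3(BJ)/def2-SVP in the gas phase; the free energies are for 298.15 K, each molecule taken as an ideal gas at 1 atm.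

The pentafluorophenyl member comes to a barrier of 36.3 kcal/mol in electronic energy, the trimethylsilyl member to one of 33.0 kcal/mol; between the two lies a gap of 3.3 kcal/mol, the trimethylsilyl member being the lower.

In free energy one finds a barrier of 36.0 kcal/mol for the pentafluorophenyl member and of 33.6 kcal/mol for the trimethylsilyl member; between the two lies a gap of 2.4 kcal/mol, the trimethylsilyl member being the lower.

From electronic energy to free energy the pentafluorophenyl member's barrier moves by -0.3 kcal/mol and the trimethylsilyl member's by +0.6 kcal/mol; the trimethylsilyl member's barrier less the pentafluorophenyl member's makes a gap of -3.3 kcal/mol before the change and of -2.4 kcal/mol after, a move of 0.9 kcal/mol.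

Across 196 counted pairs of 185 reactions in this class, a gap moves by 0.5 kcal/mol in the median where a barrier moves by 0.4 kcal/mol (sizes alone), and by 0.9 kcal/mol or less in eight pairs of ten; where the gap is called in electronic energy, in 127 pairs, the order holds in free energy in 105, turns in none and is too close to call in 22; this pair is one of those counted.

With a further pair of the class in view, carry the gap over from electronic energy to free energy unchanged and allow 0.9 kcal/mol, which covers eight cases of ten; a barrier by itself moves by 0.4 kcal/mol in the median, no further than a gap (0.5 kcal/mol); these numbers leave aside how near the harmonic treatment comes to the truth.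

The gap of this pair moves by 0.9 kcal/mol, which lies within the 0.9 kcal/mol that covers eight cases of ten; and the order stands: the lower barrier is the trimethylsilyl member's in electronic energy and in free energy.

How often such an estimate holds was counted on some computed cases of the class; for further cases it may hold less often.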